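Student: In the addition of `C1=COCCC1` to `C=CC(=O)C(F)(F)F`, which of the two new bonds closes first, and how high is the climb?

Tutor: Begin with what the drawings show. In `FC(F)(F)[C:1]([CH:9]=[CH2:8])=[O:6]` the carbonyl carbon C1 carries a trifluoromethyl group, the carbonyl oxygen O6 and the vinyl carbon C9, and C9 is joined to the methylene end C8. So O6, C1, C9 and C8 make a chain of four atoms with two double bonds. In `C1CO[CH:2]=[CH:4]C1` the double bond lies inside a ring of six atoms. C2 is bonded to the ring oxygen, and C4 is bonded to a ring methylene group. The product is `FC(F)(F)[C:1]1=[CH:9][CH2:8][C@H:4]2CCCO[C@H:2]2[O:6]1`. C8-C4 forms and O6-C2 forms, so a second ring of six atoms is fused onto the one already there. Within that ring C9-C1 rises to a double bond. C8-C9 drops to a single bond, C1-O6 drops to a single bond, and C4-C2 drops to a single bond. The reacting atoms form a ring of six atoms at the transition state, and the arrangement there is endo.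

A forecaster who saw only these structures made four guesses. The forecaster reasoned that the trifluoromethyl group pulls electron density out of the four-atom chain. It reasoned that the ring oxygen pushes density through the double bond toward C4. The forecaster thought that this mismatch in polarity should let the carbon-carbon bond close ahead of the carbon-oxygen bond. It expected no intermediate between the two closures, so the path should run in a single stage. The forecaster argued that such a pairing of partners should keep the climb from the complex small. It also expected an early saddle point, with both new bonds still long.

Now walk the path from the reactant end. Two conventions come before the numbers: bond orders are Wiberg bond orders in the IAO basis, and what follows is electronic energy at B3LYP-D3(BJ)/def2-SVP in the gas phase wherever nothing else is named, with each barrier counted from the complex of the two partners. Look at the two gaps that have to close: at 2% of the stretch of the path in which the bonds change the electronic energy at B3LYP-D3(BJ)/def2-SVP in the gas phase is 9.4 kcal/mol above the complex of the two partners, with C8-C4 at 2.59 Å (bond order 0.08), O6-C2 at 2.74 Å (0.03). Where does the top of the climb lie? In the calculation the transition state lies at 37% of the stretch of the path in which the bonds change. There the saddle point shows a barrier in electronic energy above the complex of the two partners at B3LYP-D3(BJ)/def2-SVP in the gas phase that comes to 18.2 kcal/mol, and beside it stands a barrier in electronic energy above the complex of the two partners at ωB97M-V/def2-TZVP//B3LYP-D3(BJ)/def2-SVP in the gas phase that comes to 23.0 kcal/mol. On the height, the blind forecast of 12.0 kcal/mol for the barrier in electronic energy above the complex of the two partners at B3LYP-D3(BJ)/def2-SVP in the gas phase lies 6.2 kcal/mol under the calculated value. The blind forecast that the transition state would be early holds: judged by how far the bond changes have come, the transition state is early.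

What to look at next is the pair of new bonds at the product end, each against the other: at 100% of the stretch of the path in which the bonds change the electronic energy at B3LYP-D3(BJ)/def2-SVP in the gas phase is 13.9 kcal/mol below the complex of the two partners, with C8-C4 at 1.55 Å (bond order 0.98), O6-C2 at 1.57 Å (0.80). Turning to the sequence: the blind forecast that C8-C4 would change before O6-C2 along the path holds: along the path O6-C2 lags behind C8-C4. As to the form of the whole path, the forecast that the path would run in one stage holds: along the path the bonds change in one stage.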